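Which groups sit on the reacting atoms of `C/[N:2]=[C:1](\c1ccccc1)[O:7][c:8]1ccccc1>>C[N:2]([C:1](c1ccccc1)=[O:7])[c:8]1ccccc1`? C1 carries a phenyl group and is bonded to both O7 and N2. N2 carries a methyl group and joins C1 through a double bond. O7 joins C1 through a single bond, and its other bond goes to C8, a carbon of a second phenyl ring.

What has to change between the two sides? Both sides hold the same atoms, so nothing enters or leaves, and the step is a shift within one molecule. On the left C8 is bonded to O7; on the right it is bonded to N2. C8-O7 breaks and C8-N2 forms. The two bonds at C1 change as well: O7-C1 rises to a double bond and C1-N2 drops to a single bond.

How far does the phenyl ring travel as drawn? O7 and N2 are both neighbours of C1. The ring passes between two atoms joined through that one carbon. It stays whole, its six carbons bonded to one another on both sides.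

What stays in place, and how does each atom's count of neighbours change? The methyl group stays on N2 and the phenyl group stays on C1. N2 has two neighbours on the left and three on the right: the methyl carbon, C1 and C8. O7 has two neighbours on the left and one on the right, C1 alone. C1 has three neighbours on both sides. The right side is an amide, with O7 as its carbonyl oxygen.

How high is the saddle point between these two structures?

No structure was relaxed in a solvent: each number there rests on single points at the gas-phase geometries and is set against the gas phase; energies are electronic, at B3LYP-D3(BJ)/def2-SVP, the barrier counted from the minimum at the reactant end of the path; 0.5 kcal/mol or less counts as about the same. In the calculation this shift of the phenyl ring has a barrier of 39.3 kcal/mol in the gas phase.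

Acetonitrile lowers the barrier by 1.5 kcal/mol in the conductor-like model and lowers it by 2.0 kcal/mol in SMD. Toluene lowers the barrier by 0.7 kcal/mol in the conductor-like model and lowers it by 1.4 kcal/mol in SMD. Acetonitrile leaves the barrier 0.8 kcal/mol below where toluene leaves it, both in the conductor-like model.

Charges are IAO charges. The labelled atoms as drawn are C1, the carbon bearing the phenyl group that stays, N2, the nitrogen, O7, the oxygen, and C8, the phenyl carbon that changes partner; at them C8-N2 forms, C8-O7 breaks, O7-C1 rises to a double bond and C1-N2 drops to a single bond. The labelled atoms bear about as much charge, whatever its sign, at the transition state as at the reactant end of the path. Take 100 steps computed alike whose labelled atoms bear about as much charge, signs aside, at the transition state: acetonitrile in the conductor-like model lowers the barrier in 48 of them, leaves it about the same in 35 and raises it in 17; this step is among the 48 with the lower barrier; in SMD acetonitrile lowers this step's barrier.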